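What barrier does the step `C[C:6](=O)[NH:2][N:9]=[CH2:5]>>C[C:6](=O)[N+:9](=[CH2:5])[NH-:2]` have, how far is that barrier corrected, and what margin belongs to an estimate for a further step of its class?

As drawn, C6 is the carbonyl carbon of an acetyl group, with a methyl group and a carbonyl oxygen on it, and it sits on N2, which bears one hydrogen; next to N2 stands N9, which carries a double bond to the methylene end C5.

A carbon-nitrogen bond forms and a carbon-nitrogen bond breaks: this pattern the step shares with the other members of its class, steps that start from one molecule, all from two public data sets, all recomputed at one level. The sorting looks at the changing bonds and at which of them share an atom, at nothing beyond in the molecule; the members hold up to 9 non-hydrogen atoms.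

The reactant `[CH2:5]=[N:9][NH:2][C:6](C)=O` is the acetyl hydrazone of formaldehyde, an open chain with no ring in it and with no formal charge on any atom. The acetyl group changes nitrogen in this step: C6 is bonded to N2 in the reactant and to the neighbouring N9 in the product. N2-C6 breaks and C6-N9 forms, and one molecule gives one molecule. The product `[CH2:5]=[N+:9]([NH-:2])[C:6](C)=O` is an azomethine imine, and the C6-N9 bond is new in it. N9 now bears the acetyl group, the methylene end and N2, with a formal positive charge. N2 now bears one hydrogen and a formal negative charge.

One level throughout, B3LYP-D3(BJ)/def2-SVP, geometries and harmonic frequencies included; 298.15 K, an ideal gas at 1 atm; in this class one molecule passes through the saddle point; each barrier is taken from the minimum at the reactant end of the path. A free energy of activation holds more than the electronic barrier: the changes in zero-point energy and thermal enthalpy, and the entropy change times minus the temperature. This step has an electronic barrier of 64.4 kcal/mol; in free energy it stands at 63.2 kcal/mol: a correction of -1.2 kcal/mol. 49 of this class's steps give a median correction of -1.8 kcal/mol; their middle four fifths span -3.2 kcal/mol to -1.0 kcal/mol; the step told here lies inside that range. To estimate a further step of this class, take 1.8 kcal/mol off its electronic barrier and expect to be within 1.4 kcal/mol, as for at least four in five counted steps. The rule's answer for this step is 62.6 kcal/mol, the calculated barrier 63.2 kcal/mol; they part by 0.6 kcal/mol: inside the margin.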